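`CS/[CH:6]=[CH:5]/[CH:9]=[CH2:2].Fc1cccc([CH:1]=[O:8])c1`

I hold the fixed parts still. Both reactions use the aldehyde `[O:8]=[CH:1]c1cccc(F)c1`, with C1 double-bonded to O8. Both also use a chain of four carbons, C6, C5, C9 and C2, with double bonds at C6-C5 and C9-C2. Here is the methylthio reaction as drawn: `CS/[CH:6]=[CH:5]/[CH:9]=[CH2:2].Fc1cccc([CH:1]=[O:8])c1>>CS[C@H:6]1[CH:5]=[CH:9][CH2:2][O:8][C@H:1]1c1cccc(F)c1`. The fluoro reaction starts from `[CH2:2]=[CH:9]/[CH:5]=[CH:6]/F` and the same aldehyde. In both, C6-C1 forms and C2-O8 forms, and a six-membered ring closes. I walk round that ring. C5-C9 rises to a double bond. C6-C5 and C9-C2 drop to single bonds. C1-O8 drops to a single bond.

Now the one difference. It is the group on C6: methylthio in one reaction, fluoro in the other. C6 gains a bond in this step. The change sits directly on a reacting atom. I have two questions. What does the swap do to the barrier? And what does it do to each new bond at the transition state?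

I fix the terms before any number: energies are given in electronic energy at ωB97M-V/def2-TZVP//B3LYP-D3(BJ)/def2-SVP in the gas phase and a barrier is counted from the separated molecules, unless something else is named. In the calculation, from the methylthio member to the fluoro member the barrier in electronic energy above the separated molecules at ωB97M-V/def2-TZVP//B3LYP-D3(BJ)/def2-SVP in the gas phase goes up by 1.1 kcal/mol, from 24.2 kcal/mol to 25.3 kcal/mol.

Now I look inside each transition state. I settle the terms here too: the bond orders are of Wiberg's kind, in the IAO basis and the charges are IAO charges, at B3LYP-D3(BJ)/def2-SVP. I start with C6-C1, the new bond on the atom that carries the group. How far has it come? The share of its change in bond order that C6-C1 has made at the transition state of the methylthio member, 34%, is smaller than that at the transition state of the fluoro member, 43%. Then I cross the ring to C2-O8. The share of its change in bond order that C2-O8 has made at the transition state of the fluoro member, 44%, is smaller than that at the transition state of the methylthio member, 55%. How do the two new bonds stand against each other within each member? C2-O8 is further along than C6-C1 at the transition state of the methylthio member, and at the transition state of the fluoro member, C2-O8 and C6-C1 are about equally far along. And where on the path do these structures stand? The transition state is central in both members.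

Charges next. I go back to C6, the atom with the group. The charge on C6 at the transition state of the fluoro member, 0.14 e, is more positive than that at the transition state of the methylthio member, -0.28 e. Its new partner is C1. There, the charge on C1 at the transition state of the methylthio member, 0.12 e, and that at the transition state of the fluoro member, 0.14 e, are about the same.

Where does the step end? The reaction energy in electronic energy between the separate, relaxed molecules of the two sides at ωB97M-V/def2-TZVP//B3LYP-D3(BJ)/def2-SVP in the gas phase for the methylthio member, -23.9 kcal/mol, and that for the fluoro member, -24.1 kcal/mol, are about the same.

One reacting atom is still open: O8, the oxygen taking its new bond to C2. The charge on O8 at the transition state of the methylthio member, -0.38 e, is more positive than that at the transition state of the fluoro member, -0.43 e. Does the barrier go along with the charge on O8 here?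

In this pair the lower barrier in electronic energy above the separated molecules at ωB97M-V/def2-TZVP//B3LYP-D3(BJ)/def2-SVP in the gas phase goes with the less negative charge on O8 at the transition state.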